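On seeing `CC(C)(C)O[C:9]1=[CH:5][CH2:4][S:2][CH:6]=[CH:3]1>>CC(C)(C)O/[C:9]([CH:5]=[CH2:4])=[CH:3]/[CH:6]=[S:2]`, the forecaster pictured a ring that comes open while its double bonds shift. The ring as drawn has six atoms: S2, the saturated C4, then C5, C9, C3 and C6. Double bonds join C5 to C9 and C3 to C6, and the tert-butoxy group stands on C9. S2 is bonded to C4 and to C6, so the sulfur atom sits between them in the ring. S2-C4 breaks. S2-C6, C4-C5 and C9-C3 each rise to a double bond, and C5-C9 and C3-C6 each drop to a single bond. The drawn product is an open chain with C4 as its methylene end and S2 as the thiocarbonyl sulfur on C6. The tert-butoxy group stays on C9, now at the middle double bond.

The step drawn here, read from left to right, is a six-electron ring opening of a 2H-thiopyran, in which the bond from sulfur to the saturated ring carbon breaks, to an open-chain thiocarbonyl compound with a cis middle double bond.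

The forecaster reasoned that the direction of the step should decide its energy balance. The forecaster argued that the ring has two carbon-carbon double bonds and a strong carbon-sulfur single bond. The open chain would trade one of these for a carbon-sulfur double bond, which the forecaster thought a poor pi bond. It would gain only limited conjugation in return. The forecaster concluded that the opening should be clearly uphill in free energy. The forecaster inferred that an uphill step should have a late transition state resembling the product. At that point S2-C4 should be stretched beyond a normal carbon-sulfur single bond, and the pi system should already be largely redistributed. The barrier should lie above that of the reverse closure. The forecaster judged that a cyclic six-electron transition state should keep it below a simple bond homolysis.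

The calculation now takes over. What follows is free energy (low modes after Grimme, 1 M) at M06-2X/def2-TZVP on geometries from B3LYP-D3(BJ)/def2-SVP in the gas phase, with each barrier counted from the reactant at its lowest located minimum, wherever nothing else is named. For the two ends of the step, the calculation yields a reaction energy of 12.2 kcal/mol at M06-2X/def2-TZVP//B3LYP-D3(BJ)/def2-SVP in the gas phase, in free energy (low modes after Grimme, 1 M), between the reactant and the product, each at its lowest located minimum. The transition state of the step has a single imaginary frequency of 184i cm-1. The optimised structures have S2-C4 at 1.84 Å at the reactant end of the path and S2-C4 at 2.60 Å at the transition state. The forecast of 2.30 Å for S2-C4 turned out 0.30 Å too short.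

By bond order is meant the Wiberg bond order in the IAO basis, by charge the IAO charge, at B3LYP-D3(BJ)/def2-SVP. The two atoms of the breaking bond carry a charge of 0.17 e on S2 at the reactant end of the path and a charge of -0.30 e on C4. Turning to the transition state, the same atoms show a charge of -0.08 e on S2 at the transition state and a charge of -0.20 e on C4.

How far have the bonds come at the saddle point? The optimised saddle point has S2-C4 with a bond order of 0.30. Around the ring stand S2-C6 with a bond order of 1.55, C4-C5 with a bond order of 1.60 and C9-C3 with a bond order of 1.36. The other two carbon-carbon ring bonds appear as C5-C9 with a bond order of 1.22 and C3-C6 with a bond order of 1.39. S2-C4 stands at 75% of its change in bond order. The blind forecast that the transition state would be late holds: the saddle point is late.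

What remains is the height of the climb from the reactant. The calculation returns a barrier of 26.1 kcal/mol at M06-2X/def2-TZVP//B3LYP-D3(BJ)/def2-SVP in the gas phase, in free energy (low modes after Grimme, 1 M), above the reactant at its lowest located minimum. The blind forecast of 30.0 kcal/mol for the barrier in free energy (low modes after Grimme, 1 M) above the reactant at its lowest located minimum at M06-2X/def2-TZVP//B3LYP-D3(BJ)/def2-SVP in the gas phase turned out 3.9 kcal/mol too high.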